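Note to self, the groups at the reacting atoms, read straight off the drawing: `COC[N:3]=[N+:8]=[N-:2].C[C:6]#[C:4]Br>>COC[n:3]1[n:8][n:2][c:6](C)[c:4]1Br`. The left-hand molecule carries three nitrogens in a row: N3, N8, N2. N3 is the substituted end, and it bears a methylene carbon linked to a methoxy oxygen, a methoxymethyl group, so an ether oxygen stands two bonds away from N3. N8 is the middle nitrogen, drawn with the formal plus charge. N2 is the bare end, drawn with the formal minus charge, and it is bonded to N8 alone. In the right-hand molecule, C4 and C6 are the two alkyne carbons. C4 bears a bromine directly, and C6 bears a methyl group. Each alkyne carbon has exactly one substituent, and neither carries a hydrogen.

As drawn, from left to right, this step is a 1,3-dipolar cycloaddition of an azide to an alkyne.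

Now the bookkeeping. Two new bonds link the partners. N3-C4 forms, joining the substituted nitrogen to the bromine-bearing carbon. N2-C6 forms, joining the bare nitrogen to the methyl-bearing carbon. Worth tracing the labels once in the product: going round the ring, the atoms run N3, N8, N2, C6, C4 and back to N3. That ring has five members, three nitrogens in a row and two carbons. The methoxymethyl group stays on N3, the bromine stays on C4 and the methyl group stays on C6, so in the product the two substituted carbons are neighbours and the bromine-bearing one is bonded to the substituted nitrogen. Three further bonds change order and stay in place: N3-N8 and N8-N2, drawn double in the azide, and C4-C6, drawn triple in the alkyne. All three lie in the ring of the product, and all three go down in computed bond order. Every atom of both partners ends up in the one product, and the formal charges of the azide are gone from the drawing. At the saddle point the reacting atoms N3, N8, N2, C6 and C4 form a ring of five atoms.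

Counted from the complex of the two partners, the energies are electronic, at B3LYP-D3(BJ)/def2-SVP in the gas phase; how far a bond has come is measured by the share made of its change in Wiberg bond order from end to end of the path. The step has a barrier of 19.5 kcal/mol and a reaction energy of -68.6 kcal/mol. The saddle point in numbers: N3-C4 2.19 Å (bond order 0.27) and N2-C6 2.24 Å (bond order 0.26). At the saddle point the two forming bonds have come 21% of their way on the mean; its class, 145 steps computed alike, has a median of 22%, with eight of ten from 21% to 24%: this step lies at the lower edge of that span. Halved at the median of their reaction energies, -66.6 kcal/mol, these steps show a median of 21% at the saddle points of the more downhill half and of 22% in the other half: in this class the two halves do not part clearly; this step is of the more downhill half. Three classes computed alike, in the order of their median reaction energies, each with that median and with the median of how far the bonds have come at its saddle points: this step's class, 145 steps: -66.6 kcal/mol, 22%; a ring closure of an alpha-diazoimine to a 1,2,3-triazole, 54 steps: -22.4 kcal/mol, 20%; a loss of dihydrogen from a five-membered ring (a 1,4-elimination across the ring), 128 steps: +10.1 kcal/mol, 47%.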